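The bonds at stake in `CCC[C@:3]1(c2ccccc2)[CH2:8][C:1](=O)[O:6]1>>CCC[C:3](c1ccccc1)=[CH2:8].O=[C:1]=[O:6]` are C8-C1 and C3-O6: both break, and no bond forms between atoms that were previously apart. The reactant is a cyclic ester built on a four-membered ring, and it carries one stereocentre. Going round that ring, C3 is joined to C8, C8 to the carbonyl carbon C1, C1 to the ring oxygen O6, and O6 back to C3. C3 is the stereocentre and the substituted ring carbon: besides its two ring bonds it bears a propyl chain and a phenyl ring, and these two groups stand directly next to the oxygen O6. C8 is an unsubstituted methylene group lying between C3 and the carbonyl carbon. C1 bears a doubly bonded oxygen outside the ring in addition to O6. The ring opens into two separate molecules. C8-C3 rises to a double bond, and the new alkene has C8 as its methylene end. O6-C1 rises to a double bond, and C1 now bears two doubly bonded oxygens, as carbon dioxide.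

This reaction's class has a card (a summary in numbers, counted over reactions of one class), which rests on 33 reactions of our own computing; each is, as drawn, a loss of carbon dioxide from a beta-lactone ([2+2] cycloreversion to an alkene); without exception they start from a 4,4-disubstituted, 3-substituted, 4-substituted or 3,3,4-trisubstituted beta-lactone. A barrier counts from the minimum at the reactant end of the path; all energies are electronic, at ωB97M-V/def2-TZVP//B3LYP-D3(BJ)/def2-SVP in the gas phase. The card's median barrier is 41.7 kcal/mol, and eight of ten of its barriers lie between 34.9 kcal/mol and 47.1 kcal/mol. The card's test on itself: each member is left out in turn and given the median of the others; the mean absolute error is 3.9 kcal/mol, and 21% of the estimates lie within two kcal/mol. Made without this reaction, the estimate is 41.7 kcal/mol. This reaction's own calculation finds a barrier of 34.7 kcal/mol. Among the card's barriers this one lies under the lower end of the span that holds eight of ten. Estimate and calculation lie 7.0 kcal/mol apart, the estimate too high; on the mean the card errs by 3.9 kcal/mol, so this miss is the larger. At the saddle point, eight of ten of the card's reactions show C8-C1 at 1.68 Å to 1.75 Å; estimate 1.73 Å, calculation 1.69 Å; eight of ten of the card's reactions show C3-O6 at 2.19 Å to 2.30 Å; estimate 2.22 Å, calculation 2.29 Å.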